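`COc1cc[n:4]cc1.CCC[CH2:9][Br:7]`

The nitrogen N4 sits in a six-membered ring, flanked by two unsubstituted ring carbons, and a methoxy group stands on the ring carbon opposite it. C9 is the methylene end of an unbranched butyl chain, and it carries Br7. The reaction as drawn is `COc1cc[n:4]cc1.CCC[CH2:9][Br:7]>>CCC[CH2:9][n+:4]1ccc(OC)cc1.[Br-:7]`. N4-C9 forms and C9-Br7 breaks. On the right, N4 bears a formal positive charge, and Br7 stands alone as bromide with a formal negative charge. As drawn, from left to right, this step is a Menshutkin-type alkylation of an azine at nitrogen by an alkyl halide.

The forecaster reasoned that the methoxy oxygen would raise the nucleophilicity of N4. From the structures one would expect C9 to be open to backside attack by N4, with bromide as a good leaving group. The forecaster concluded that the barrier should sit toward the lower end of the range it had in mind. A single displacement through one saddle point with no intermediate was expected. The forecaster expected C9-Br7 to change ahead of N4-C9, since the leaving group should have to begin its departure to open C9 for the incoming lone pair. The forecaster judged that ions formed from neutral partners should push the transition state toward the product side, and it concluded that the position would be late.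

With the reasoning laid out, the path can be followed from the reactant end. Unless something else is named, an energy here is an electronic energy at B3LYP-D3(BJ)/ma-def2-SVP (with p functions on hydrogen) in a conductor-like polarizable continuum model of acetonitrile, and a barrier is counted from the complex of the two partners; the geometries were optimised in that medium too. The bond orders are of Wiberg's kind, in the IAO basis. For the overall course of the path, the blind forecast that the path would run in one stage holds: along the path the bonds change in one stage. The atoms to watch are N4, C9 and Br7: at 3% of the stretch of the path in which the bonds change the electronic energy at B3LYP-D3(BJ)/ma-def2-SVP (with p functions on hydrogen) in a conductor-like polarizable continuum model of acetonitrile is 9.0 kcal/mol above the complex of the two partners, with N4-C9 at 2.62 Å (bond order 0.05), C9-Br7 at 2.10 Å (0.87).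

Where does the transition state lie? The transition state comes at 40% of the stretch of the path in which the bonds change. The blind forecast that the transition state would be late does not hold: the two forming and breaking bonds have made 37% of their change in bond order at the transition state, on average: by that measure (under 40% early, over 60% late) it is early; where it lies on the way, in per cent of the stretch, is another measure.

How high is the barrier? The calculation gives a barrier of 19.5 kcal/mol in electronic energy above the complex of the two partners at ωB97M-V/def2-TZVP//B3LYP-D3(BJ)/ma-def2-SVP (with p functions on hydrogen) in a conductor-like polarizable continuum model of acetonitrile. The path itself has a barrier of 15.3 kcal/mol in electronic energy above the complex of the two partners at B3LYP-D3(BJ)/ma-def2-SVP (with p functions on hydrogen) in a conductor-like polarizable continuum model of acetonitrile. The blind forecast of 21.0 kcal/mol for the barrier in electronic energy above the complex of the two partners at B3LYP-D3(BJ)/ma-def2-SVP (with p functions on hydrogen) in a conductor-like polarizable continuum model of acetonitrile lies 5.7 kcal/mol over the calculated value.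

Turning to the sequence of the bond changes, the blind forecast that C9-Br7 would change before N4-C9 along the path stays open: the calculation does not settle it.

Past the transition state, attention returns to N4 and Br7: at 95% of the stretch of the path in which the bonds change the electronic energy at B3LYP-D3(BJ)/ma-def2-SVP (with p functions on hydrogen) in a conductor-like polarizable continuum model of acetonitrile is 9.1 kcal/mol below the complex of the two partners, with N4-C9 at 1.67 Å (bond order 0.83), C9-Br7 at 3.00 Å (0.04). At 95% of that stretch the path is not yet at its end: the energy there lies 17.1 kcal/mol above the minimum at the product end of the path. The step has a -26.2 kcal/mol reaction energy in electronic energy between the minima at the two ends of the path at B3LYP-D3(BJ)/ma-def2-SVP (with p functions on hydrogen) in a conductor-like polarizable continuum model of acetonitrile.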